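`C=C/[CH:3]=[N+:6](\C)[CH2-:1].C[C:7]#[C:8]CO`

One position varies in this case: the group on C8 of an alkyne whose other end, C7, carries a methyl group. Four groups are tried there, hydroxymethyl, methoxy, trifluoromethyl and methylthio, and the other reactant stays the same throughout. That reactant is `C=C/[CH:3]=[N+:6](/[CH2-:1])C`. Its nitrogen N6 carries a formal positive charge and a methyl group, its methylene carbon C1 carries a formal negative charge, and C3, double-bonded to N6, bears a vinyl group. With the hydroxymethyl alkyne `CC#CCO` as the second reactant, the reaction as drawn is `C=C/[CH:3]=[N+:6](\C)[CH2-:1].C[C:7]#[C:8]CO>>C=C[C@H:3]1[N:6](C)[CH2:1][C:8](CO)=[C:7]1C`.

Two bonds form, C3-C7 and C1-C8, and none is drawn as breaking. C3-N6 drops to a single bond. C7-C8 is drawn triple in the alkyne and double in the product. At the transition state the reacting atoms form a ring of five atoms. The product carries a five-membered ring that holds N6, with C7-C8 as its double bond and with no formal charges left. All four members are drawn in one orientation: the carbon with the varied group meets the methylene carbon, and the carbon with the methyl group meets the carbon that bears the vinyl group.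

The remaining alkynes are the methoxy compound `C[C:7]#[C:8]OC`, the trifluoromethyl compound `C[C:7]#[C:8]C(F)(F)F` and the methylthio compound `C[C:7]#[C:8]SC`. What differs therefore sits directly on a reacting atom. The varied group is bonded to C8, an end of C1-C8, and it stands one bond away from C7, an end of C3-C7. As drawn, the members fall into three groups by the atom bonded to C8. In the hydroxymethyl and trifluoromethyl members that atom is carbon, with an oxygen on it in the one case and three fluorines in the other. In the methoxy member it is oxygen, and in the methylthio member it is sulfur, each of these carrying a methyl group. The ring size at the transition state and the pair of new bonds are shared by all four.

Three questions are open at this point. How high is the barrier in each member? Which other quantity changes along with it from member to member? And how far have the new bonds come when the saddle point is reached?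

For the barriers, what follows is electronic energy at ωB97M-V/def2-TZVP on geometries from B3LYP-D3(BJ)/def2-SVP in the gas phase, with each barrier counted from the separated molecules, wherever nothing else is named. In rising order of the barrier in electronic energy above the separated molecules at ωB97M-V/def2-TZVP//B3LYP-D3(BJ)/def2-SVP in the gas phase: the trifluoromethyl member, -4.7 kcal/mol; the methylthio member, -1.4 kcal/mol; the hydroxymethyl member, 0.4 kcal/mol, and the methoxy member, 0.7 kcal/mol, about the same. These four values span a range of 5.4 kcal/mol between the lowest and the highest value of the barrier in electronic energy above the separated molecules at ωB97M-V/def2-TZVP//B3LYP-D3(BJ)/def2-SVP in the gas phase in the series.

Now the reaction energies. In rising order of the reaction energy in electronic energy between the separate, relaxed molecules of the two sides at ωB97M-V/def2-TZVP//B3LYP-D3(BJ)/def2-SVP in the gas phase: the methoxy member, -90.8 kcal/mol; the trifluoromethyl member, -87.7 kcal/mol; the methylthio member, -83.6 kcal/mol, and the hydroxymethyl member, -83.4 kcal/mol, about the same. Does the reaction energy go along with the barrier here? Among the four members, in two of the four pairs that differ in both, the lower barrier in electronic energy above the separated molecules at ωB97M-V/def2-TZVP//B3LYP-D3(BJ)/def2-SVP in the gas phase goes with the lower reaction energy between the separate, relaxed molecules of the two sides, in the other two with the higher: the two do not go one way together; in one further pair the barrier differs though the reaction energy does not.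

The next quantity is how far the new bonds have come. The bond orders are of Wiberg's kind, in the IAO basis, at B3LYP-D3(BJ)/def2-SVP. The transition state is early in all four members. In the calculation, the two forming bonds have made 15% of their change in bond order on average at the transition state of the trifluoromethyl member, and the two forming bonds have made 16% of their change in bond order on average at the transition state of the methoxy member. For the remaining pair, the two forming bonds have made 20% of their change in bond order on average at the transition state of the hydroxymethyl member, and the two forming bonds have made 20% of their change in bond order on average at the transition state of the methylthio member. Two of the members allow a statement bond by bond: C1-C8 and C3-C7 are about equally far along at the transition state of the trifluoromethyl member, and at the transition state of the methylthio member, C1-C8 and C3-C7 are about equally far along.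

How evenly do the two new bonds change in each member? The optimised structures carry a synchronicity of 0.73 at the transition state of the methoxy member and a synchronicity of 0.84 at the transition state of the trifluoromethyl member. Beside these stand a synchronicity of 0.84 at the transition state of the hydroxymethyl member and a synchronicity of 0.89 at the transition state of the methylthio member.

Bond orders are one measure of the saddle point, and the distances between the reacting carbons are another. The two new bonds join different atoms, and each needs its own question. Take the bond that closes between the vinyl-bearing carbon and the methyl-bearing carbon. In rising order of the length of C3-C7 at the transition state: the methylthio member, 2.56 Å, and the hydroxymethyl member, 2.58 Å, about the same; the trifluoromethyl member, 2.70 Å; the methoxy member, 2.79 Å. Does the C3-C7 distance go along with the barrier? Among the four members, in two of the four pairs that differ in both, the lower barrier in electronic energy above the separated molecules at ωB97M-V/def2-TZVP//B3LYP-D3(BJ)/def2-SVP in the gas phase goes with the shorter C3-C7 distance at the transition state, in the other two with the longer: the two do not go one way together; in one further pair the barrier differs though that distance does not.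

The other new bond is the one that closes directly on the carbon with the varied group. In rising order of the length of C1-C8 at the transition state: the methoxy member, 2.34 Å, and the hydroxymethyl member, 2.35 Å, about the same; the methylthio member, 2.39 Å; the trifluoromethyl member, 2.44 Å. Does the C1-C8 distance go along with the barrier? Among the four members, in every pair that differs in both, the lower barrier in electronic energy above the separated molecules at ωB97M-V/def2-TZVP//B3LYP-D3(BJ)/def2-SVP in the gas phase goes with the longer C1-C8 distance at the transition state.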